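I have three bonds to settle in `CC(C)[C:7]#[CH:6].C[S:4][OH:3]>>CC(C)[C:7](=[CH2:6])[S@@:4](C)=[O:3]`: C6-H3 forms, C7-S4 forms, O3-H3 breaks. H3 leaves O3 and lands on C6, the terminal carbon. S4 attaches to C7, the carbon that carries the isopropyl group. S4 keeps its methyl group and its oxygen. C6-C7 is triple in `C#CC(C)C` and double in `C=C(C(C)C)[S@@](C)=O`, and O3-S4 goes from single to double. As drawn, from left to right, this step is a syn addition of a sulfenic acid to an alkyne over five centres, giving the vinyl sulfoxide.

Now I fix the geometries. The saddle point and the minima on both sides were optimised at B3LYP-D3(BJ)/def2-SVP, and every other level here is a single point on those geometries. Unless something else is named, an energy here is an electronic energy at B3LYP-D3(BJ)/def2-SVP in the gas phase and a barrier is counted from the separated molecules.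

What I have to find out is plain. How far does each other level shift the barrier, and in which direction? What is the barrier at each level? And what is the reaction energy at each?

Shifts come first. Going by the names, I begin with the level that keeps the same functional. From B3LYP-D3(BJ)/def2-SVP to B3LYP/6-31G(d)//B3LYP-D3(BJ)/def2-SVP the barrier, counted from the separated molecules, rises by 6.9 kcal/mol (this shift includes the effect of dropping the dispersion correction); both barriers are in electronic energy in the gas phase. I move on to the level that keeps the basis set of the geometry's own level. From B3LYP-D3(BJ)/def2-SVP to ωB97X-D/def2-SVP//B3LYP-D3(BJ)/def2-SVP the barrier, counted from the separated molecules, rises by 5.1 kcal/mol; both barriers are in electronic energy in the gas phase. Then I take the level where functional and basis set both differ. From B3LYP-D3(BJ)/def2-SVP to PBE0-D3(BJ)/def2-TZVP//B3LYP-D3(BJ)/def2-SVP the barrier, counted from the separated molecules, falls by 1.4 kcal/mol; both barriers are in electronic energy in the gas phase.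

Now the barriers themselves, in the same order. The calculation's starting value is a barrier that comes to 6.5 kcal/mol in electronic energy above the separated molecules at B3LYP-D3(BJ)/def2-SVP in the gas phase. I write beside it a barrier that comes to 13.4 kcal/mol in electronic energy above the separated molecules at B3LYP/6-31G(d)//B3LYP-D3(BJ)/def2-SVP in the gas phase. Next in line stands a barrier that comes to 11.6 kcal/mol in electronic energy above the separated molecules at ωB97X-D/def2-SVP//B3LYP-D3(BJ)/def2-SVP in the gas phase. The set closes with a barrier that comes to 5.1 kcal/mol in electronic energy above the separated molecules at PBE0-D3(BJ)/def2-TZVP//B3LYP-D3(BJ)/def2-SVP in the gas phase.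

The other end of the path remains: the vinyl sulfoxide against the two separate reactants. I begin again from the geometry's own level, with a reaction energy of -26.1 kcal/mol in electronic energy between the separate, relaxed molecules of the two sides at B3LYP-D3(BJ)/def2-SVP in the gas phase. Then I note a reaction energy of -23.1 kcal/mol in electronic energy between the separate, relaxed molecules of the two sides at B3LYP/6-31G(d)//B3LYP-D3(BJ)/def2-SVP in the gas phase. After that comes a reaction energy of -24.8 kcal/mol in electronic energy between the separate, relaxed molecules of the two sides at ωB97X-D/def2-SVP//B3LYP-D3(BJ)/def2-SVP in the gas phase. I finish with a reaction energy of -36.6 kcal/mol in electronic energy between the separate, relaxed molecules of the two sides at PBE0-D3(BJ)/def2-TZVP//B3LYP-D3(BJ)/def2-SVP in the gas phase. Outside that comparison, ωB97M-V/def2-TZVP, which benchmarks usually find more accurate, gives this step a barrier of 12.6 kcal/mol on the same geometries. For steps of this kind ωB97M-V/def2-TZVP puts the reaction energy about 6 kcal/mol higher than PBE0-D3(BJ)/def2-TZVP does, which would make it about -31 kcal/mol for this step.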